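How high is the barrier when this ketone takes its hydrogens from an iridium complex? Here is the step, a benzothiazolone ketone meeting an iridium hydride: `CC[C:4](c1ccc2c(c1)sc(=O)n2CCN1CCCCC1)=[O:7].[IrH+:1]1<-2<-3<-4<-5(<-[cH-]6[cH]5[cH]2[cH]4[cH]63)<-[NH:3](CC[O:6]1)C>>CC[C@@H:4](c1ccc2c(c1)sc(=O)n2CCN1CCCCC1)[OH:7].[Ir+:1]<-1<-2<-3<-45(<-[cH]6[cH-]1[cH]2[cH]4[cH]63)[N:3](CC[O:6]5)C`

What happens here is the reduction of a carbonyl group by an iridium hydride and the amine bound beside it. The carbonyl carbon C4 carries an ethyl group and the benzothiazolone ring system, and a piperidine hangs from the ring nitrogen on a carbon chain. Energies and structures come from a neural network potential named OrbMol v2. Now to the metal, the part of the drawing that does the work. The ligands on Ir1 at the start include cyclopentadienyl and an amino alkoxide. H1 sits directly on Ir1, while H3 sits on the amine nitrogen N3, which also bears a methyl group and a carbon chain running to O6. The charges drawn on the metal and on its ring cancel, and the complex is neutral. Now to the atoms that move, with the carbonyl oxygen O7 as the partner of C4. As drawn, C4-H1 and O7-H3 form while Ir1-H1 and N3-H3 break. The end drawing carries a secondary alcohol at C4 with a defined configuration, and N3 stays bonded to Ir1 as an amido nitrogen.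

The drawing leaves some matters open. Do the partners stay together as a pair, or part as separate molecules? Which way does the aromatic ring on C4 sit against the ring on the metal? Do the hydrogens travel in step, or does a hydrogen run ahead?

The two drawn molecules lie together as one complex at the start and at the end. The aromatic ring on C4 points away from the ring ligand of Ir1, and the opposite arrangement was not computed. At the transition state the hydride lies nearer to carbon than to the metal but still bridges both, and the proton is on the move.

The geometry comes next, beginning with the bonds that break. Ir1-H1 is 1.59 Å at the start and 1.95 Å at the transition state, and N3-H3 is 1.02 Å at the start and 1.17 Å at the transition state. For the bonds that form, C4-H1 is 1.21 Å at the saddle point and 1.10 Å at the end, and O7-H3 is 0.97 Å at the end. No length is given for O7-H3 at the transition state, where the method is less sure. The angle Ir1-H1-C4 measures 155° at the saddle point. The carbonyl bond itself turns into the alcohol bond of the product. O7-C4 passes from 1.22 Å through 1.33 Å at the saddle point to 1.42 Å. The chelate ring around Ir1 deserves a look as well. At the saddle point Ir1-N3 stands at 2.08 Å; it is 2.14 Å at the start and 1.93 Å at the end, and Ir1-O6 reads 1.98 Å in the transition structure, against 2.05 Å at the start and 1.97 Å at the end.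

That leaves the energies, the figures you will want for comparing this ketone with others. OrbMol v2 aims to copy ωB97M-V/def2-TZVPD, and a small network taught at that level on like steps corrected its electronic energies. Zero-point energy is not part of the electronic energies, and a hydrogen moves in this step. Gas-phase electronic energy is meant, counted from the starting form. The step faces a 24.7 kcal/mol barrier. The barrier counts from one conformer and arrangement of the partners, and a lower one is not ruled out. The step ends 6.0 kcal/mol above its start, which leaves 18.7 kcal/mol for the reverse step. The earlier and later steps of the cycle were not computed.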